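`O=[C:9]1[CH:4]=[CH:8][C@H:5]1c1cccnc1>>O=[C:9]=[CH:4]/[CH:8]=[CH:5]/c1cccnc1`

`O=[C:9]1[CH:4]=[CH:8][C@@H:5]1C(F)(F)F>>O=[C:9]=[CH:4]/[CH:8]=[CH:5]/C(F)(F)F`

Each of the two reactions drawn here, read from left to right, is an electrocyclic ring opening of a cyclobutenone to a vinylketene.

The single change between the two structures lies on C5: the 3-pyridyl member carries a 3-pyridyl group there, and the trifluoromethyl member carries a trifluoromethyl group. The atoms and bonds of the ring are common to both. Each reactant has a four-membered carbon ring made up of C9, C4, C8 and C5. C9 is the carbonyl carbon and bears the oxygen outside the ring. C4 and C8 share the ring double bond, and each carries one hydrogen. C5 is the saturated ring carbon, a stereocentre bearing one hydrogen and the varied group. The 3-pyridyl group is a six-membered ring holding one nitrogen, bonded to C5 through a ring carbon separated from that nitrogen by one carbon. The trifluoromethyl group is a carbon bearing three fluorine atoms, bonded directly to C5. In both reactions C9-C5 breaks and the ring opens. C9-C4 rises to a double bond, C8-C5 rises to a double bond, and C4-C8 drops to a single bond. The varied group stands on C5, an atom of the breaking bond. Each product is an open chain: C9 is double-bonded to both the oxygen and C4, a single bond joins C4 to C8, and C5 keeps its hydrogen and the varied group.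

The numbers compared are electronic energies in the gas phase; both levels use one set of geometries, optimised at B3LYP-D3(BJ)/def2-SVP; two barriers that lie 1.0 kcal/mol or less apart count as too close to call; the zero of both barriers is the reactant at its lowest located minimum.

The 3-pyridyl member's barrier stands at 18.5 kcal/mol and the trifluoromethyl member's at 23.3 kcal/mol at B3LYP/def2-SVP: the two lie 4.8 kcal/mol apart, and the 3-pyridyl member has the lower barrier.

The 3-pyridyl member comes to a barrier of 18.7 kcal/mol at B3LYP-D3(BJ)/def2-SVP, the trifluoromethyl member to one of 23.5 kcal/mol; the 3-pyridyl member's is the lower by 4.8 kcal/mol.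

From B3LYP/def2-SVP to B3LYP-D3(BJ)/def2-SVP the 3-pyridyl member's barrier moves by +0.2 kcal/mol and the trifluoromethyl member's by +0.2 kcal/mol: taken as the trifluoromethyl member's barrier less the 3-pyridyl member's, the gap is +4.8 kcal/mol before the change and after, the same to the tenth.

With 350 pairs of 307 reactions of this class counted, a single barrier moves by a median of 0.6 kcal/mol, the gap of a pair by a median of 0.3 kcal/mol, signs left aside; eight of ten gaps stay within 0.7 kcal/mol; of the 221 pairs whose gap is called at B3LYP/def2-SVP, the order at B3LYP-D3(BJ)/def2-SVP is the same in 211, the reverse in none and too close to call in 10; this pair is one of those counted.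

When a further pair of the class is taken up, the gap at B3LYP-D3(BJ)/def2-SVP is estimated as the gap at B3LYP/def2-SVP, plus or minus 0.7 kcal/mol in eight cases of ten; a barrier by itself moves by 0.6 kcal/mol in the median, at least twice as far as a gap (0.3 kcal/mol); the 0.7 kcal/mol comes from the spread of the gaps' moves and says nothing of the error of either level.

The gap of this pair moves by 0.0 kcal/mol, which lies within the 0.7 kcal/mol that covers eight cases of ten; the 3-pyridyl member has the lower barrier at B3LYP/def2-SVP and at B3LYP-D3(BJ)/def2-SVP alike: the order holds.

How often such an estimate holds was counted on some computed cases of the class; for further cases it may hold less often.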